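Which bonds have to be made and broken, named by their atom labels, in the step `C1C[C:8](=[O+:9][O-:2])C1.COCC[OH:5]>>COCC[O:5][C:8]1([O:9][OH:2])CCC1`?

As drawn, from left to right, this step is an addition of the O-H bond of a single water or alcohol molecule across a carbonyl oxide, computed in the gas phase.

Two bonds have to be made, C8-O5 and O2-H5, and one has to be broken, O5-H5. The left side holds two molecules. One of them is the carbonyl oxide `C1C[C:8](=[O+:9][O-:2])C1`, built on a four-membered carbon ring. C8 is a member of that ring and carries no hydrogen. O9 bears a formal positive charge, and the terminal O2 bears a formal negative charge. The other molecule is the alcohol `COCC[OH:5]`, a two-carbon chain with a methoxy group at one end and, at the other, the hydroxyl group made up of O5 and H5. The right side holds one molecule, `COCC[O:5][C:8]1([O:9][OH:2])CCC1`, and its drawing has no formal charge on any atom. The new bond C8-O5 joins the alcohol oxygen to the ring carbon and makes O5 an ether oxygen. C8 has three bonded neighbours on the left and four on the right, the fourth being O5. H5 is bonded to O5 on the left and to O2 on the right, where O9, O2 and H5 form a hydroperoxy group on C8. C8-O9, drawn double on the left, drops to a single bond.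

In this class two molecules become one; the level is B3LYP-D3(BJ)/def2-SVP in the gas phase, for geometries and harmonic frequencies too; a reaction energy here is the product side's energy less the reactant side's, taken between the separate, relaxed molecules of the two sides. This step's reaction energy is -55.4 kcal/mol in electronic energy and -51.4 kcal/mol with zero-point energy: a correction of +4.0 kcal/mol. Every vibration keeps some energy even at absolute zero, its zero-point energy, and the correction is the change of that energy; where two molecules join, part of their translation and rotation turns into new vibrations, which add to the product side's zero-point energy. Class aside, over 30,156 computed steps in which two molecules become one, none larger than 28 non-hydrogen atoms, the correction has a median of +4.5 kcal/mol, and four in five lie between +3.4 kcal/mol and +5.6 kcal/mol; so the rule by the count of molecules reads, for a step of no known class: its electronic reaction energy plus 4.5 kcal/mol, with 1.1 kcal/mol as the margin. That margin comes from the classes counted, most of them cycloadditions, and holds less often outside them. In this class by itself 124 steps are counted: a median correction of +3.7 kcal/mol, with four in five from +2.9 kcal/mol to +4.7 kcal/mol; the step told here stands inside that range. With the class known, add 3.7 kcal/mol to a further step's electronic reaction energy to get the one with zero-point energy, with a margin of 1.0 kcal/mol (how far that range reaches from its median: at least four in five of the counted steps stay within that margin); the two margins come from how far the corrections scatter; the error of the level itself is in neither. This step by the count of molecules: -50.9 kcal/mol, against -51.4 kcal/mol from the calculation, a gap of 0.5 kcal/mol, inside the count's margin of 1.1 kcal/mol. By the class's rule the estimate is -55.4 kcal/mol plus 3.7 kcal/mol, or -51.7 kcal/mol: a gap of 0.3 kcal/mol to the computed -51.4 kcal/mol, inside that rule's margin of 1.0 kcal/mol; of the two the class's rule lands nearer.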